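`N#Cc1ccc(-[c:5]2[n:1][n:2](C3CC3)[c:6](=O)[o:3]2)cc1`

Let me start from the drawing. C5 carries a cyanophenyl group. N2 carries a cyclopropyl group. C6 carries a carbonyl oxygen and sits between N2 and O3. O3 links C6 back to C5, and N1 sits between C5 and N2. The reactant holds a five-membered ring.

I write the step out: `N#Cc1ccc(-[c:5]2[n:1][n:2](C3CC3)[c:6](=O)[o:3]2)cc1>>N#Cc1ccc([C:5]#[N+:1][N-:2]C2CC2)cc1.O=[C:6]=[O:3]`.

The step drawn here, read from left to right, is a loss of carbon dioxide from a 1,3,4-oxadiazol-2(3H)-one to a nitrile imine.

Two bonds break, C5-O3 and N2-C6. C6-O3 rises to a double bond in the carbon dioxide, and C5-N1 rises to a triple bond in the nitrile imine. No new bond forms.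

What should a forecast from the structures say? The forecaster reasoned that bond breaking would have to pay for the barrier. It expected the growing fragments to repay only part of that cost at the transition state. The forecaster thought carbon dioxide would be an exceptionally stable fragment. It reasoned that the nitrile imine would be a high-energy dipole. The ring was expected to give up its cyclic delocalization. The forecaster guessed that the step would end uphill in electronic energy.

Now I commit to numbers. I need a convention first. Unless something else is named, barriers are counted from the reactant at its lowest located minimum and given in electronic energy, in the gas phase, at ωB97M-V/def2-TZVP//B3LYP-D3(BJ)/def2-SVP. The climb comes out as a 63.1 kcal/mol barrier at ωB97M-V/def2-TZVP//B3LYP-D3(BJ)/def2-SVP in the gas phase, in electronic energy, above the reactant at its lowest located minimum. On that height: the blind forecast of 40.0 kcal/mol for the barrier in electronic energy above the reactant at its lowest located minimum at ωB97M-V/def2-TZVP//B3LYP-D3(BJ)/def2-SVP in the gas phase lies 23.1 kcal/mol under the calculated value.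

Next, the zero. One molecule enters on the left. The path's own start gives a 63.1 kcal/mol barrier at ωB97M-V/def2-TZVP//B3LYP-D3(BJ)/def2-SVP in the gas phase, in electronic energy, above the minimum at the reactant end of the path.

Now the level. I keep the geometries and swap the method. The barrier in electronic energy above the reactant at its lowest located minimum in the gas phase, always with the saddle point and the minima on both sides as optimised at B3LYP-D3(BJ)/def2-SVP, comes to 55.9 kcal/mol at B3LYP-D3(BJ)/def2-SVP, 56.8 kcal/mol at B3LYP-D3(BJ)/6-31G(d), 53.1 kcal/mol at B3LYP-D3(BJ)/def2-TZVP, 61.0 kcal/mol at M06-2X/6-311+G(d,p) and 63.1 kcal/mol at ωB97M-V/def2-TZVP.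

I set each shift against the level of the geometry. I begin with the functional held fixed and the basis changed. In electronic energy in the gas phase, the change from B3LYP-D3(BJ)/def2-SVP to B3LYP-D3(BJ)/6-31G(d)//B3LYP-D3(BJ)/def2-SVP moves the barrier, counted from the reactant at its lowest located minimum, by 0.9 kcal/mol: the two values count as about the same. In electronic energy in the gas phase, the change from B3LYP-D3(BJ)/def2-SVP to B3LYP-D3(BJ)/def2-TZVP//B3LYP-D3(BJ)/def2-SVP lowers the barrier, counted from the reactant at its lowest located minimum, by 2.8 kcal/mol. Then I change functional and basis together. In electronic energy in the gas phase, the change from B3LYP-D3(BJ)/def2-SVP to M06-2X/6-311+G(d,p)//B3LYP-D3(BJ)/def2-SVP raises the barrier, counted from the reactant at its lowest located minimum, by 5.1 kcal/mol.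

Last, the medium. I take one solvent under two continuum models. At B3LYP-D3(BJ)/def2-SVP, in electronic energy, a conductor-like polarizable continuum model of acetonitrile in place of the gas phase lowers the barrier, counted from the reactant at its lowest located minimum, by 3.3 kcal/mol, and at B3LYP-D3(BJ)/def2-SVP, in electronic energy, the SMD (solvation model based on density) continuum model of acetonitrile in place of the gas phase lowers the barrier, counted from the reactant at its lowest located minimum, by 2.9 kcal/mol. Then I take the other solvent. At B3LYP-D3(BJ)/def2-SVP, in electronic energy, a conductor-like polarizable continuum model of toluene in place of the gas phase lowers the barrier, counted from the reactant at its lowest located minimum, by 1.7 kcal/mol, and at B3LYP-D3(BJ)/def2-SVP, in electronic energy, the SMD (solvation model based on density) continuum model of toluene in place of the gas phase lowers the barrier, counted from the reactant at its lowest located minimum, by 1.3 kcal/mol.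

Where does the step lead? The path closes with a 47.5 kcal/mol reaction energy at ωB97M-V/def2-TZVP//B3LYP-D3(BJ)/def2-SVP in the gas phase, in electronic energy, between the minima at the two ends of the path. I also note a 41.1 kcal/mol reaction energy at B3LYP-D3(BJ)/def2-SVP in the gas phase, in electronic energy, between the minima at the two ends of the path. I then take a 53.2 kcal/mol reaction energy at ωB97M-V/def2-TZVP//B3LYP-D3(BJ)/def2-SVP in the gas phase, in electronic energy, between the separate, relaxed molecules of the two sides. The blind forecast of 19.0 kcal/mol for the reaction energy in electronic energy between the separate, relaxed molecules of the two sides at ωB97M-V/def2-TZVP//B3LYP-D3(BJ)/def2-SVP in the gas phase lies 34.2 kcal/mol under the calculated value.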